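`Fc1ccc([N:1]=[N+:3]=[N-:5])cc1.N#CC[CH:8]=[CH2:2]>>N#CC[C@H:8]1[N:1](c2ccc(F)cc2)[N:3]=[N:5][CH2:2]1`

`Clc1ccccc1[N:1]=[N+:3]=[N-:5].N#CC[CH:8]=[CH2:2]>>N#CC[C@@H:8]1[N:1](c2ccccc2Cl)[N:3]=[N:5][CH2:2]1`

The two reactions shown share their class: either one, taken from left to right as drawn, is a 1,3-dipolar cycloaddition of an azide to an alkene.

The 4-fluorophenyl member carries a 4-fluorophenyl group on N1 where the 2-chlorophenyl member carries a 2-chlorophenyl group. On the left-hand side of each reaction stand two molecules. One is an aryl azide, its chain N1, N3, N5 starting at the benzene ring, with a formal positive charge on N3 and a formal negative charge on N5. The other is the alkene that both members share, whose double bond joins C8 and C2; C8 bears a cyanomethyl group and C2 is a methylene end. On the right-hand side stands a single molecule with a five-membered ring of N1, N3, N5, C2 and C8. Two bonds are new in it: N1-C8 and N5-C2. N1-N3 drops to a single bond, and C8-C2 drops to a single bond. The formal charges on N3 and N5 are gone from the right-hand side. The changed group stands directly on N1, an atom whose bonds change, on both sides: at the end of the azide chain on the left, and in the ring between N3 and C8 on the right. In the 4-fluorophenyl member the fluorine stands on the benzene carbon opposite the one bonded to N1; in the 2-chlorophenyl member the chlorine stands on the benzene carbon adjacent to the one bonded to N1.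

One definition serves both members: right-hand side less left-hand side, taken between the separate, relaxed molecules of the two sides; reaction energies are ranked with their signs, the more negative being the lower, and not ranked at 1.0 kcal/mol or less apart; at neither level is a structure relaxed again: reactants and products stand as optimised at B3LYP-D3(BJ)/def2-SVP; only the level changes; the reaction energies stay electronic and in the gas phase. The 4-fluorophenyl member's reaction energy at B3LYP-D3(BJ)/def2-SVP amounts to -27.8 kcal/mol, the 2-chlorophenyl member's to -29.6 kcal/mol; the two differ by 1.8 kcal/mol, with the 2-chlorophenyl member the lower. Taken at ωB97M-V/def2-TZVP, the reaction energy is -30.4 kcal/mol in the 4-fluorophenyl member's case and -33.3 kcal/mol in the 2-chlorophenyl member's, so that the 2-chlorophenyl member lies 2.9 kcal/mol lower. On paper, the 2-chlorophenyl member's reaction forwards and the 4-fluorophenyl member's backwards add up to an exchange, whose energy is the 2-chlorophenyl member's reaction energy less the 4-fluorophenyl member's. As the level changes, the 4-fluorophenyl member's reaction energy shifts by -2.6 kcal/mol, the 2-chlorophenyl member's by -3.7 kcal/mol; the difference reads -1.8 kcal/mol at B3LYP-D3(BJ)/def2-SVP and -2.9 kcal/mol at ωB97M-V/def2-TZVP and so changes by 1.1 kcal/mol. For this class the count runs over 490 pairs, which draw on 505 reactions: signs aside, the median is 2.9 kcal/mol for a reaction energy's shift and 0.4 kcal/mol for a difference's change, and 0.9 kcal/mol bounds the change in eight pairs out of ten; a lower member can be named at B3LYP-D3(BJ)/def2-SVP in 350 pairs: at ωB97M-V/def2-TZVP the same member is lower in 297, the other in 3, and the call is too close in 50; that count includes this pair. Given a further pair from this class, take the difference as it stands at B3LYP-D3(BJ)/def2-SVP and use that value at ωB97M-V/def2-TZVP: eight pairs out of ten stay within 0.9 kcal/mol; the ranking is kept in 297 of 350 ranked pairs; one reaction energy alone shifts by 2.9 kcal/mol in the median, at least double the 0.4 kcal/mol of a difference; the 0.9 kcal/mol reflects how the differences scatter, not how accurate either level is. For this pair the rule is off by 1.1 kcal/mol, a miss outside the 0.9 kcal/mol that covers eight pairs in ten; the 2-chlorophenyl member stays the lower member, at B3LYP-D3(BJ)/def2-SVP and at ωB97M-V/def2-TZVP.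

How often such an estimate holds was counted on some computed cases of the class; for further cases it may hold less often.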